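How high is the barrier to turning the acetyl group on this ring? Start with the drawing: `c1(nc2c(cccc2F)c(c1)COc1ccc(S(=O)(NC2([CH2:4][N:2]([C:5]([CH3:3])=[O:6])[CH2:1]2)CC(=O)NO)=O)cc1)C`. The moving bond is C5-N2, which joins the acetyl carbonyl carbon to the nitrogen of an azetidine ring. The step is a rotation about the bond from carbon to nitrogen in a tertiary amide. On one side of the bond, C5 carries O6 and the methyl C3; on the other, N2 carries the ring methylenes C1 and C4. The far ring carbon holds a sulfonamide and an arm ending in a hydroxamic acid. The origin of the energies and structures is OrbMol v2, a neural network potential. A forecast came first, made from the drawing and the motion alone.

The forecaster saw that C1 and C4 were both ring methylenes tied to the same quaternary carbon, and took the motion to swap two almost identical rotamers, with a tiny energy gap that only the folding of distant side chains and ring puckering could supply. The barrier, the forecaster reasoned, came from breaking the overlap between the nitrogen lone pair and the carbonyl. The strained ring pinched the angle at N2 and gave the nitrogen some pyramidal shape, which weakened that overlap in the ground form and also helped the saddle point, where a pyramidal nitrogen was already favoured. Both effects pointed to a barrier below that of an open-chain dimethyl amide, and the gas phase pushed it down further, as the polar ground form had no surroundings to stabilise it. Steric relief looked minor, as the ring tucked its methylenes back from C3 and O6, and the groups on the far ring carbon seemed too remote to hydrogen bond with O6 in any way that mattered. At the saddle point the forecaster had the axis lose its partial double bond character and stretch toward a single bond between a carbonyl carbon and a pyramidal amine nitrogen.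

Gas-phase electronic energy is meant, counted from the starting minimum. The calculation puts the step at a barrier of 15.0 kcal/mol. The path began from one initial conformer. The two ends then compare directly. The end lies 1.2 kcal/mol above the start. That final form faces 13.8 kcal/mol for the reverse step.

Follow O6 through the turn. The side of O6 is held by C4 in the starting form and by C1 in the final form. C4 and C1 are alike in the drawing, so any gap between the ends comes from the shape of the rest. The torsion O6-C5-N2-C4 passes from about 15° through 52° at the top of the barrier to about -150°. The torsion O6-C5-N2-C1 goes from about 155° in the starting form to -49° at the top of the barrier and to about -20° in the final form. At the top of the barrier C4 and C1 straddle the carbonyl plane and lean toward O6.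

Now look at N2 itself. The angle sum at N2 goes from 351° in the starting form to about 320° at the top of the barrier and to 348° in the final form. Just one of the two paths over the top was followed. The bonds at C5 come next. C5-N2 passes from 1.36 Å through 1.44 Å at the top of the barrier to 1.36 Å. C5-O6 goes from 1.22 Å through 1.20 Å at the top of the barrier to 1.21 Å. C5-C3 runs from 1.51 Å through 1.50 Å at the top of the barrier to 1.51 Å. One last word on the source of these values. The potential aims to copy ωB97M-V in def2-TZVPD.

Now set the forecast beside these values. The forecast of 13.5 kcal/mol for the barrier was 1.5 kcal/mol too low, and the forecast of 0.2 kcal/mol for the end minus the start proved 1.0 kcal/mol too low. For the axis at the saddle point the guess, 1.44 Å, equals what was computed.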